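`FC(F)(F)c1cnc[c:6]([N:4]=[N+:9]=[N-:8])[n:3]1`

I plan reactions for a living, so I start with the drawing and leave the energies for later. The ring has six members, two of them nitrogen. The azide group hangs on C6 through N4, and the ring nitrogen N3 sits right next to C6. On the other side of N3, the ring carbon carries the trifluoromethyl group. At the far end of the azide, N8 bears the formal negative charge and N9 the positive one. The step as drawn is `FC(F)(F)c1cnc[c:6]([N:4]=[N+:9]=[N-:8])[n:3]1>>FC(F)(F)c1cnc[c:6]2[n:4][n:9][n:8][n:3]12`. The step drawn here, read from left to right, is an azide-tetrazole ring closure. One bond forms, N3-N8, and a five-membered ring of C6, N4, N9, N8 and N3 closes onto the old six-membered ring.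

Two questions matter to me. How high is the barrier to closing N3-N8, and what is the energy difference between the two ends of the step? And how far do those numbers differ from one level of theory to another?

The saddle point and the minima on both sides were optimised at B3LYP-D3(BJ)/def2-SVP in gas phase, and every other level here is a single point on those geometries. Unless something else is named, an energy here is an electronic energy at B3LYP-D3(BJ)/def2-SVP in the gas phase and a barrier is counted from the reactant at its lowest located minimum. The ring closure comes with a barrier of 23.5 kcal/mol at B3LYP-D3(BJ)/def2-SVP in the gas phase, in electronic energy, above the reactant at its lowest located minimum. For the step as a whole, the calculation has a reaction energy of 7.0 kcal/mol at B3LYP-D3(BJ)/def2-SVP in the gas phase, in electronic energy, between the reactant and the product, each at its lowest located minimum.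

What do other levels make of the same structures? First comes B3LYP/6-31G(d). That single point puts the ring closure at a barrier of 20.7 kcal/mol at B3LYP/6-31G(d)//B3LYP-D3(BJ)/def2-SVP in the gas phase, in electronic energy, above the reactant at its lowest located minimum. For the whole step it has a reaction energy of 4.0 kcal/mol at B3LYP/6-31G(d)//B3LYP-D3(BJ)/def2-SVP in the gas phase, in electronic energy, between the reactant and the product, each at its lowest located minimum. With B3LYP-D3(BJ)/def2-SVP as the reference, B3LYP/6-31G(d)//B3LYP-D3(BJ)/def2-SVP gives a barrier, counted from the reactant at its lowest located minimum, that is 2.8 kcal/mol lower, in electronic energy in the gas phase.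

Now swap the functional and keep the basis set of the geometry's level. The ring closure then has a barrier of 23.5 kcal/mol at PBE0-D3(BJ)/def2-SVP//B3LYP-D3(BJ)/def2-SVP in the gas phase, in electronic energy, above the reactant at its lowest located minimum. The whole step comes to a reaction energy of 2.7 kcal/mol at PBE0-D3(BJ)/def2-SVP//B3LYP-D3(BJ)/def2-SVP in the gas phase, in electronic energy, between the reactant and the product, each at its lowest located minimum. From B3LYP-D3(BJ)/def2-SVP to PBE0-D3(BJ)/def2-SVP//B3LYP-D3(BJ)/def2-SVP the barrier, counted from the reactant at its lowest located minimum, moves by 0.0 kcal/mol: the two values count as about the same; both barriers are in electronic energy in the gas phase.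

The next single point swaps the basis set. The ring closure now has a barrier of 22.2 kcal/mol at PBE0-D3(BJ)/def2-TZVP//B3LYP-D3(BJ)/def2-SVP in the gas phase, in electronic energy, above the reactant at its lowest located minimum. For the whole step the calculation has a reaction energy of 1.5 kcal/mol at PBE0-D3(BJ)/def2-TZVP//B3LYP-D3(BJ)/def2-SVP in the gas phase, in electronic energy, between the reactant and the product, each at its lowest located minimum. With B3LYP-D3(BJ)/def2-SVP as the reference, PBE0-D3(BJ)/def2-TZVP//B3LYP-D3(BJ)/def2-SVP gives a barrier, counted from the reactant at its lowest located minimum, that is 1.3 kcal/mol lower, in electronic energy in the gas phase.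

One level remains, M06-2X/6-311+G(d,p). Here the ring closure has a barrier of 25.3 kcal/mol at M06-2X/6-311+G(d,p)//B3LYP-D3(BJ)/def2-SVP in the gas phase, in electronic energy, above the reactant at its lowest located minimum. The whole step comes to a reaction energy of 4.2 kcal/mol at M06-2X/6-311+G(d,p)//B3LYP-D3(BJ)/def2-SVP in the gas phase, in electronic energy, between the reactant and the product, each at its lowest located minimum. With B3LYP-D3(BJ)/def2-SVP as the reference, M06-2X/6-311+G(d,p)//B3LYP-D3(BJ)/def2-SVP gives a barrier, counted from the reactant at its lowest located minimum, that is 1.8 kcal/mol higher, in electronic energy in the gas phase.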